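`C1C[C:1](=[O+:6][O-:3])C1.CCC(CC)[SH:5]`

One molecule holds a four-membered carbon ring. C1 is the ring atom that carries no hydrogen, and its two ring neighbours are methylene groups. As drawn, C1 is doubly bonded to O6, which bears a formal positive charge, and O6 is singly bonded to the terminal oxygen O3, which bears a formal negative charge. In the other molecule the sulfur atom S5 holds the hydrogen H5 and a secondary carbon, and that carbon carries two ethyl groups. The reaction as drawn is `C1C[C:1](=[O+:6][O-:3])C1.CCC(CC)[SH:5]>>CCC(CC)[S:5][C:1]1([O:6][OH:3])CCC1`. As drawn, from left to right, this step is an addition of the S-H bond of a single thiol molecule across a carbonyl oxide, computed in the gas phase.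

Comparing the two sides, C1-S5 forms and O3-H5 forms, while S5-H5 breaks. C1-O6 drops to a single bond. The product holds C1 bonded to S5, to O6 and to its two ring neighbours, with the ring intact; O6 stays joined to O3, O3 carries the former H5, and the formal charges of the two oxygens are gone. H5 moves from S5 to O3, and S5 becomes attached to C1, in the same step.

Energies and bond orders now enter. What follows is electronic energy at B3LYP-D3(BJ)/def2-SVP in the gas phase, with each barrier counted from the complex of the two partners, wherever nothing else is named. The bond orders are of Wiberg's kind, in the IAO basis. The path runs in one stage.

Where along the path does the transition state lie? The transition state is reached at 21% of the stretch of the path in which the bonds change. The atoms to look at there are C1, S5, O3 and H5: once 21% of the stretch of the path in which the bonds change lies behind, the electronic energy at B3LYP-D3(BJ)/def2-SVP in the gas phase has come to 1.6 kcal/mol above the complex of the two partners; C1-S5 measures 2.69 Å (bond order 0.23), O3-H5 measures 1.53 Å (0.23), S5-H5 measures 1.46 Å (0.73). How high is the barrier? The calculation finds a barrier that comes to 1.6 kcal/mol above the complex of the two partners, in electronic energy at B3LYP-D3(BJ)/def2-SVP in the gas phase. Beside it stands a barrier that comes to 4.0 kcal/mol above the complex of the two partners, in electronic energy at ωB97M-V/def2-TZVP//B3LYP-D3(BJ)/def2-SVP in the gas phase. Does that place the transition state early or late? Early or late is judged here by the bond orders: on average the three forming and breaking bonds have come 20% of their way at the transition state (early under 40%, late over 60%), which makes it early; the place on the way, in per cent of the stretch, is a second measure.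

Do O3-H5 and S5-H5 change together, or one after the other? Along the path O3-H5 and S5-H5 change together. And how do these two bonds stand at the transition state? O3-H5 and S5-H5 are about equally far along at the transition state. At what share of the stretch does each of the three bonds pass the middle of its change? C1-S5 has made half of its change by 33% of the stretch of the path in which the bonds change; O3-H5 has made half of its change by 28% of that stretch; S5-H5 has made half of its change by 29% of that stretch.

Attention then turns to C1-S5, O3-H5 and S5-H5: once 99% of the stretch of the path in which the bonds change lies behind, the electronic energy at B3LYP-D3(BJ)/def2-SVP in the gas phase has come to 31.1 kcal/mol below the complex of the two partners; C1-S5 measures 1.90 Å (bond order 0.93), O3-H5 measures 0.98 Å (0.81), S5-H5 measures 2.37 Å (0.07). From the point at 99% of that stretch the energy has 3.3 kcal/mol yet to fall to the minimum at the product end of the path. The step has a reaction energy that comes to -34.4 kcal/mol between the minima at the two ends of the path, in electronic energy at B3LYP-D3(BJ)/def2-SVP in the gas phase.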